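Which bonds have to be made and broken in `C/[N:6]=[C:3](\C)[O:4][c:1]1ccccc1Br>>C[N:6]([C:3](C)=[O:4])[c:1]1ccccc1Br`, and how far does its barrier depend on the way it is calculated?

The bond to be made is C1-N6 and the bond to be broken is C1-O4. As drawn, from left to right, this step is a Chapman rearrangement.

Let us take the reactant slowly, atom by atom. It is an aryl imidate, a single neutral molecule with no partner. C3 carries a methyl group, a single bond to O4 and a double bond to N6. N6 carries a methyl group of its own beside that double bond, and it has no bond to the ring. O4 stands between two carbons, C3 on one side and C1 on the other. C1 is a carbon of a six-membered benzene ring. The ring carbon next to C1 carries a bromine atom, and the remaining four ring carbons each carry a hydrogen.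

Now read across the arrow. The aryl ring leaves O4 and arrives on N6, so C1-O4 breaks and C1-N6 forms. Two further bonds change their order, with no atom coming or going. O4-C3 rises to a double bond. C3-N6 drops to a single bond.

The product is an amide. C3 now bears a carbonyl oxygen, O4, along with its methyl group and N6. N6 now bears three carbons: C3, C1 and its methyl group. Reactant and product hold the same atoms, so they are isomers.

Counted from the reactant at its lowest located minimum: electronic energies, gas phase, geometries from B3LYP-D3(BJ)/def2-SVP throughout. -0.4 kcal/mol: by so much this step's barrier moves from B3LYP/def2-SVP, 39.0 kcal/mol, to B3LYP-D3(BJ)/def2-SVP, 38.6 kcal/mol. Its class, 117 steps computed alike, has a median of -0.3 kcal/mol for that change, with eight of ten from -1.6 kcal/mol to +0.2 kcal/mol: this step lies inside that span. A small median move, -0.3 kcal/mol: what counts on a next step of this class computed alike is the allowance, 1.3 kcal/mol around the barrier at B3LYP/def2-SVP with the median added: it held in eight of ten or more of these steps. For this step too the sum came within the allowance: 38.7 kcal/mol, 0.1 kcal/mol from its barrier at B3LYP-D3(BJ)/def2-SVP; taken as it is, the barrier at B3LYP/def2-SVP misses that at B3LYP-D3(BJ)/def2-SVP by 0.4 kcal/mol; this step is one of the 117 steps counted.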